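Student: Which bonds change when this diazo compound meets this alkyne, and what stands at the reacting atoms?

Tutor: The groups can be read straight off the drawing: `C[C:9](C)=[N+:1]=[N-:7].C[C:4]#[C:3]c1ccoc1>>C[C:9]1(C)[N:1]=[N:7][C:4](C)=[C:3]1c1ccoc1`.

The step drawn here, read from left to right, is a 1,3-dipolar cycloaddition of a diazo compound to an alkyne.

Take the diazo compound. Its carbon C9 carries two methyl groups and is double-bonded to N1, which bears the formal positive charge, while N7, at the end of the chain, bears the formal negative charge. In the alkyne, a triple bond joins C3 and C4. C4 carries a methyl group, and C3 carries a furan ring, attached through a ring carbon that is not bonded to the ring oxygen. Two new bonds form: C9-C3 joins the dimethyl carbon to the furan-bearing carbon, and N7-C4 joins the terminal nitrogen to the methyl-bearing carbon. C9-N1 drops to a single bond, and C3-C4 becomes a double bond. The product is a ring of C9, N1, N7, C4 and C3, and the formal charges on N1 and N7 are gone.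

The geometries are those optimised in the gas phase, and a solvent model enters by single-point energies on them; as its zero a barrier has the separated molecules; barriers are told in electronic energy, at B3LYP-D3(BJ)/def2-SVP. This step has a barrier of 11.0 kcal/mol in the gas phase and one of 12.1 kcal/mol in a conductor-like polarizable continuum model of toluene: the change of medium shifts the barrier by +1.1 kcal/mol. Among the steps counted for the class, 739 in all, this change of medium moves the barrier by +1.0 kcal/mol in the median; +0.1 kcal/mol to +1.7 kcal/mol covers eight of ten steps; this step belongs to those counted and lies within that span. For a further step that belongs to this class, to get the barrier in the conductor-like model of toluene, add 1.0 kcal/mol to the one in the gas phase, plus or minus 0.9 kcal/mol, the span's greatest distance from the median; the margin is as wide as the shift scatters in the class and says nothing of a model's accuracy; more than half of the median shift is margin here (0.9 kcal/mol of 1.0 kcal/mol): the direction carries to a further step, the size much less so. This step's barrier by the rule is 11.0 kcal/mol plus 1.0 kcal/mol, which is 12.0 kcal/mol, while the conductor-like model of toluene gives 12.1 kcal/mol; the gap, 0.1 kcal/mol, lies inside the margin; without the 1.0 kcal/mol of the rule the gap is 1.1 kcal/mol.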